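Look at the groups around the reacting atoms, with the step as drawn in front of you: `C=[C:3]([N:8]=[C:6](N)N)[N:9](C)C>>C=[C:3]=[N:8][C:6](N)(N)[N:9](C)C`. In this step, as in every member of its class, a carbon-nitrogen bond forms, a carbon-nitrogen bond breaks, a carbon-nitrogen single bond becomes a double bond and a carbon-nitrogen double bond becomes a single bond; the members are steps that start from one molecule, all from a public data set and recomputed here. Membership goes by the changing bonds and by which of them share an atom, not by what else the molecule bears; the largest member has 10 non-hydrogen atoms.

What do you see at C3 in the reactant? C3 carries a methylene end through a double bond, the dimethylamino group through N9, and N8 through a single bond. What sits on the other side of N8? That nitrogen is joined by a double bond to C6, and C6 carries two amino groups: the reactant is a guanidine with a substituted vinyl group on N8. Which group changes its place? The dimethylamino group passes from C3 to C6: N9-C6 forms and N9-C3 breaks. In the same step C6-N8 drops to a single bond and C3-N8 rises to a double bond. The reacting atoms C3, N8, C6 and N9 form a ring of four atoms at the saddle point. What is new in the product? You now have a ketenimine: C3 bears two double bonds, one to the methylene carbon and one to N8, and C6 bears four nitrogens, namely N8, the two amino groups and N9.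

Barriers from the minimum at the reactant end of the path, in electronic energy, in the gas phase, on geometries optimised at B3LYP-D3(BJ)/def2-SVP. 58.6 kcal/mol at B3LYP-D3(BJ)/def2-SVP, 55.4 kcal/mol at ωB97M-V/def2-TZVP: this step's barrier moves by -3.2 kcal/mol between the two. The 116 steps of its class computed alike show -1.3 kcal/mol in the median for that change, eight of ten between -3.4 kcal/mol and +0.4 kcal/mol: this step lies inside that span. A median move of -1.3 kcal/mol is less than the scatter around it: the allowance counts for more than the median; for a next step computed alike expect the barrier at ωB97M-V/def2-TZVP within 2.1 kcal/mol of its barrier at B3LYP-D3(BJ)/def2-SVP plus the class's median: of the steps counted, eight of ten or more bear that out. Taken as it is, this step's barrier at B3LYP-D3(BJ)/def2-SVP misses the one at ωB97M-V/def2-TZVP by 3.2 kcal/mol; the sum with the median, 57.3 kcal/mol, is 1.9 kcal/mol off, within the allowance. This step belongs to the 116 steps counted.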